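`F[C:5]([CH:1]=[CH2:3])=[CH2:6].O=C1C=CC(=O)[CH:4]=[C:2]1F`

The forecaster's first thought on seeing the two structures is that partner roles should be unequal. The forecaster reasoned that the two carbonyl groups and the fluorine on the ring would pull density away from the reacting double bond, so that this molecule should take up electrons and the open-chain one should give them. It reasoned further that the fluorine on C5 should feed lone-pair density toward C6, and that C6 would therefore be the keener end of the chain. The forecaster judged that C4 should be the readier site on the ring, since it carries only hydrogen, whereas C2 with its fluorine was expected to bond at a greater distance. The forecaster expected C6-C4 to be the shorter contact at the saddle point and C3-C2 the longer one. For the energy, the forecaster argued that a reactive ring and a willing chain should give a barrier in the middle range for additions of this sort. The forecaster pictured the forming bonds as still long and the chain as hardly deformed, so it expected an early transition state.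

Now let us put names on the board: partner A is `[CH2:3]=[CH:1][C:5](=[CH2:6])F`, which bears C1, C3, C5 and C6, and partner B is `O=C1C=CC(=O)[C:2](F)=[CH:4]1`, which bears C2 and C4. From the drawing we read what has to happen. C3-C2 forms and C6-C4 forms. C1-C5 rises to a double bond. C3-C1, C5-C6 and C2-C4 each drop to a single bond. The reacting atoms make a ring of six at the transition state, and the arrangement we are looking at is the exo one.

We begin with geometry. The optimised saddle point has a C3-C2 distance of 2.28 Å at the transition state. On that contact, the forecast of 2.45 Å for C3-C2 was 0.17 Å too long. Its companion on the other side of the ring shows a C6-C4 distance of 2.20 Å. The forecast of 2.15 Å for C6-C4 was 0.05 Å too short, which counts as a hit.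

The vibration that carries the system across is a single imaginary frequency of 468i cm-1, and we can ask how the two contacts share it: of the stretching of the two forming bonds in the imaginary mode, C3-C2 makes up 49%.

Next we want to know how much bonding is there, and we need a convention for it: the bond orders are of Wiberg's kind, in the IAO basis and the charges are IAO charges, at B3LYP-D3(BJ)/def2-SVP. With that settled, C3-C2 has made 32% of its change in bond order at the transition state, and C6-C4 has made 38% of its change in bond order. We also note that on average the two forming bonds stand at 35% of their change in bond order. As to where the saddle point lies along the path, the blind forecast that the transition state would be early holds: this is an early transition state.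

The charge flow between the molecules comes next on the board: partner A has given up 0.16 e of charge at the transition state.

Finally the energy, and here again a convention comes before any value: energies are given in electronic energy at B3LYP-D3(BJ)/def2-TZVP//B3LYP-D3(BJ)/def2-SVP in the gas phase, unless something else is named, and a barrier is counted from the separated molecules. The product side lies at a reaction energy in electronic energy between the separate, relaxed molecules of the two sides at B3LYP-D3(BJ)/def2-TZVP//B3LYP-D3(BJ)/def2-SVP in the gas phase that comes to -35.4 kcal/mol. For the climb itself the calculation finds a barrier in electronic energy above the separated molecules at B3LYP-D3(BJ)/def2-TZVP//B3LYP-D3(BJ)/def2-SVP in the gas phase that comes to 16.5 kcal/mol. For the height of that climb, the blind forecast of 15.5 kcal/mol for the barrier in electronic energy above the separated molecules at B3LYP-D3(BJ)/def2-TZVP//B3LYP-D3(BJ)/def2-SVP in the gas phase was 1.0 kcal/mol too low, which counts as a hit. This step's reaction energy is better taken from ωB97M-V/def2-TZVP, which on the same geometries gives -45.9 kcal/mol.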